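`COc1cccc([C:1]2=[CH:5][C@@H:3]3O[C@H:2]2[CH:7]=[CH:6]3)c1`

Two bonds have to break in this step, C3-C6 and C2-C7, and the reaction as drawn is `COc1cccc([C:1]2=[CH:5][C@@H:3]3O[C@H:2]2[CH:7]=[CH:6]3)c1>>COc1cccc(-[c:1]2[cH:5][cH:3]o[cH:2]2)c1.[CH:6]#[CH:7]`. As drawn, from left to right, this step is a retro-Diels-Alder loss of an alkyne from a 7-oxanorbornadiene to a furan.

The reactant is a bicycle: a six-membered carbon ring with one oxygen atom bridging two opposite positions. That oxygen joins C2 and C3, and each of these two bridgehead carbons carries one hydrogen. Two carbon bridges link them. One runs through C7 and C6, which are joined by a double bond and carry one hydrogen each. The other runs through C1 and C5, also joined by a double bond. C5 carries one hydrogen, whereas C1 carries no hydrogen and bears the one substituent of the bicycle, a phenyl ring with a methoxy group meta to the point of attachment.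

The product side holds two molecules. The first is a furan with a single aryl substituent. C2 and C3 are its two carbons bonded to oxygen, and the aryl group stands on C1, next to C2 and one position removed from the oxygen. The second molecule is acetylene, built from C6 and C7.

No new bond joins atoms that are apart on the reactant side; the new bonding lies between atoms already neighbours. C1-C2 rises to a double bond. C3-C5 rises to a double bond. C5-C1 drops to a single bond. C7-C6 rises to a triple bond.

Reaction energies are differences between the separate, relaxed molecules of the two sides; both levels are run on one set of geometries, from B3LYP-D3(BJ)/def2-SVP; all energies are electronic energies in the gas phase. The reaction energy of this step is 15.5 kcal/mol at B3LYP-D3(BJ)/def2-SVP, 11.1 kcal/mol at B3LYP-D3(BJ)/def2-TZVP; the shift is -4.4 kcal/mol. In this class, with 242 steps counted, the shift has its median at -4.5 kcal/mol; -6.1 kcal/mol to -3.8 kcal/mol holds eight of ten; among those counted, this step lies inside that span. For a further step of this class, take 4.5 kcal/mol off its reaction energy at B3LYP-D3(BJ)/def2-SVP to estimate the one at B3LYP-D3(BJ)/def2-TZVP; 1.6 kcal/mol is the margin, that span's farthest reach from its median; the margin is on the shift between the two levels alone, not on how accurate either level is. Applied to this step, the rule turns 15.5 kcal/mol into 11.0 kcal/mol (less 4.5 kcal/mol); the calculation at B3LYP-D3(BJ)/def2-TZVP has 11.1 kcal/mol; the two values lie 0.1 kcal/mol apart, inside the margin.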